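Which bonds change in `CO[C:3](=O)[CH-:1][N+:5](C)(C)[CH2:2][C:4](C)=[CH2:7]>>CO[C:3](=O)[C@H:1]([CH2:7][C:4](C)=[CH2:2])[N:5](C)C`, and what barrier does this step have?

C7-C1 has to be made and C2-N5 has to be broken. As drawn, from left to right, this step is a [2,3]-sigmatropic rearrangement of an allylic sulfonium or ammonium ylide.

The reactant carries two formal charges on neighbouring atoms: C1 is the negative carbon and N5 the positive nitrogen. C1 bears one hydrogen and the ester group, whose carbonyl carbon is C3 and which ends in a methoxy group. N5 bears two methyl groups beside its bonds to C1 and C2. C2 is a methylene carbon joined to C4. C4 bears a methyl group and is doubly bonded to C7, the terminal methylene carbon. As drawn, the reacting atoms form an open chain running C1, N5, C2, C4, C7, with the negative carbon at one end and the terminal alkene carbon at the other.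

The new bond C7-C1 joins the two ends of that chain, and C2-N5 is lost at its middle. In the same step, C7-C4 drops to a single bond and C4-C2 rises to a double bond. The product has no formal charges. C1 now bears its hydrogen, the ester group, the neutral dimethylamino nitrogen N5 and the methylene carbon C7, four different groups on a stereocentre drawn with a defined configuration. C2 is now the terminal methylene carbon of the alkene, and C4 keeps its methyl group.

On geometries from B3LYP-D3(BJ)/def2-SVP throughout: electronic energies in the gas phase, with barriers from the reactant at its lowest located minimum. At B3LYP/def2-SVP this step's barrier is 7.4 kcal/mol, at B3LYP-D3(BJ)/def2-SVP 7.5 kcal/mol: a move by +0.1 kcal/mol. For that change the class's median is -0.6 kcal/mol over 31 steps computed alike; eight of ten lie between -1.5 kcal/mol and +0.1 kcal/mol; this step lies at the upper edge of that span. A next step of this class computed alike: its barrier at B3LYP/def2-SVP plus the class's median, give or take 0.9 kcal/mol, is what to expect at B3LYP-D3(BJ)/def2-SVP: it held in eight of ten or more of these steps. For this step the sum is 6.8 kcal/mol and the barrier at B3LYP-D3(BJ)/def2-SVP 7.5 kcal/mol: 0.7 kcal/mol apart, within the allowance; taken as it is, the barrier at B3LYP/def2-SVP misses that at B3LYP-D3(BJ)/def2-SVP by 0.1 kcal/mol; this step is one of the 31 steps counted.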